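What sits around the reacting atoms? The reaction as drawn is `COC(=O)O[C:2]1=[CH:3][C@H:8](c2ccccc2)[S:4](=O)(=O)[CH2:6]1>>COC(=O)O[C:2](/[CH:3]=[CH:8]/c1ccccc1)=[CH2:6].O=[S:4]=O`. C8 carries a phenyl group and is bonded to S4, which bears two oxygens. C6, the other carbon neighbour of S4, is a methylene carbon. C2 carries the oxygen of a methyl carbonate group and is doubly bonded to C3. What must change to reach the products? The C8-S4 bond breaks and the C6-S4 bond breaks, which frees S4 as sulfur dioxide. C8-C3 rises to a double bond, C2-C6 rises to a double bond, and C3-C2 drops to a single bond. The step drawn here, read from left to right, is a cheletropic loss of sulfur dioxide from a 3-sulfolene to a diene.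

What can be said before any calculation? The forecaster reasoned that the phenyl group on C8 would stabilise that carbon while the C8-S4 bond stretched. The oxygen on C2 should help the developing diene too, though the forecaster judged its effect to be weaker. Both substituents were expected to trim the barrier of the unsubstituted parent. The forecaster argued that two strong bonds to sulfur would be traded for new double-bond character. It expected the conjugation gained at the phenyl group to help, and it concluded that the products would still lie above the reactant.

What exactly is being counted? The terms come first: unless something else is named, an energy here is an electronic energy at ωB97M-V/def2-TZVP on geometries from B3LYP-D3(BJ)/def2-SVP in the gas phase, and a barrier is counted from the reactant at its lowest located minimum.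

How high is the climb on those terms? The calculation finds a barrier in electronic energy above the reactant at its lowest located minimum at ωB97M-V/def2-TZVP//B3LYP-D3(BJ)/def2-SVP in the gas phase that comes to 29.2 kcal/mol. Concerning that height, the blind forecast of 30.0 kcal/mol for the barrier in electronic energy above the reactant at its lowest located minimum at ωB97M-V/def2-TZVP//B3LYP-D3(BJ)/def2-SVP in the gas phase lies 0.8 kcal/mol over the calculated value and counts as a hit.

But does the figure depend on where the count begins? Another starting point is open, and from it comes a barrier in electronic energy above the minimum at the reactant end of the path at ωB97M-V/def2-TZVP//B3LYP-D3(BJ)/def2-SVP in the gas phase that comes to 29.2 kcal/mol.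

Does it depend on the method, with the geometries left alone? On the geometries optimised at B3LYP-D3(BJ)/def2-SVP, the saddle point's and those of the minima on both sides, the barrier in electronic energy above the reactant at its lowest located minimum in the gas phase comes to 15.5 kcal/mol at B3LYP-D3(BJ)/def2-SVP, 26.1 kcal/mol at PBE0-D3(BJ)/def2-TZVP, 24.5 kcal/mol at ωB97X-D/def2-SVP and 29.2 kcal/mol at ωB97M-V/def2-TZVP. How far do two of these stand from the level that made the geometries? In one comparison, set against B3LYP-D3(BJ)/def2-SVP, PBE0-D3(BJ)/def2-TZVP//B3LYP-D3(BJ)/def2-SVP raises the barrier, counted from the reactant at its lowest located minimum, by 10.5 kcal/mol, both in electronic energy in the gas phase. In another, set against B3LYP-D3(BJ)/def2-SVP, ωB97X-D/def2-SVP//B3LYP-D3(BJ)/def2-SVP raises the barrier, counted from the reactant at its lowest located minimum, by 8.9 kcal/mol, both in electronic energy in the gas phase.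

Where does the step lead? The path ends with a reaction energy of 10.9 kcal/mol in electronic energy between the minima at the two ends of the path at ωB97M-V/def2-TZVP//B3LYP-D3(BJ)/def2-SVP in the gas phase. The same path also shows a reaction energy of -2.8 kcal/mol in electronic energy between the minima at the two ends of the path at B3LYP-D3(BJ)/def2-SVP in the gas phase. A final count yields a reaction energy of 14.0 kcal/mol in electronic energy between the separate, relaxed molecules of the two sides at ωB97M-V/def2-TZVP//B3LYP-D3(BJ)/def2-SVP in the gas phase. The blind forecast of 4.0 kcal/mol for the reaction energy in electronic energy between the separate, relaxed molecules of the two sides at ωB97M-V/def2-TZVP//B3LYP-D3(BJ)/def2-SVP in the gas phase lies 10.0 kcal/mol under the calculated value.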